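The reaction as drawn is `O=C(C(F)(F)F)[C:2]#[N+:7][S-:8].c1coc([CH:1]=[O:5])n1>>O=C(C(F)(F)F)[C:2]1=[N:7][S:8][C@@H:1](c2ncco2)[O:5]1`. The labelled atoms are the place to begin. C2 is the carbon of the nitrile sulfide unit, and it bears a trifluoroacetyl group: a ketone carbonyl joined to C2, with three fluorines on the neighbouring carbon. From C2 a triple bond runs to N7, which carries a formal positive charge, and N7 is bonded to S8, which carries a formal negative charge. In the other partner, C1 is an aldehyde carbon: it holds one hydrogen, a double bond to O5, and the oxazole ring carbon that stands between the ring oxygen and the ring nitrogen.

As drawn, from left to right, this step is a 1,3-dipolar cycloaddition of a nitrile sulfide to a carbonyl group.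

The labels show what has to change. C2-O5 is a new bond, S8-C1 is a new bond, and these two close a ring. O5-C1 drops to a single bond. C2-N7 is drawn triple in the nitrile sulfide and double in the ring. The drawn product carries a new five-membered ring, made up of two carbons, nitrogen, sulfur and oxygen, attached through one ring carbon to the oxazole and through the other to the trifluoroacetyl group. It carries no formal charges.

What remains open is the path between these structures. Energies are given in electronic energy at B3LYP-D3(BJ)/def2-SVP in the gas phase, unless something else is named, and a barrier is counted from the complex of the two partners. By bond order is meant the Wiberg bond order in the IAO basis, by charge the IAO charge.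

The atoms to watch are C2 with O5, and S8 with C1. For these two pairs, at 25% of the stretch of the path in which the bonds change the electronic energy at B3LYP-D3(BJ)/def2-SVP in the gas phase is 8.7 kcal/mol above the complex of the two partners, with C2-O5 at 2.16 Å (bond order 0.14), S8-C1 at 2.86 Å (0.14).

Where does the transition state lie? The transition state lies at 43% of the stretch of the path in which the bonds change.

How high does the transition state stand? The calculation gives a barrier of 11.2 kcal/mol in electronic energy above the complex of the two partners at B3LYP-D3(BJ)/def2-SVP in the gas phase. The same saddle point carries a barrier of 12.3 kcal/mol in electronic energy above the complex of the two partners at ωB97M-V/def2-TZVP//B3LYP-D3(BJ)/def2-SVP in the gas phase.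

How far have the two forming bonds come at the saddle point? The two forming bonds have made 32% of their change in bond order at the transition state, on average: by that measure (under 40% early, over 60% late) it is early; where it lies on the way, in per cent of the stretch, is another measure.

Along the path the bonds change in one stage.

Which distances and bond orders do C2-O5 and S8-C1 show beyond the saddle point? At 76% of the stretch of the path in which the bonds change the electronic energy at B3LYP-D3(BJ)/def2-SVP in the gas phase is 4.4 kcal/mol below the complex of the two partners, with C2-O5 at 1.43 Å (bond order 0.92), S8-C1 at 2.40 Å (0.62). The point at 76% of that stretch is not the path's end: its energy stands 16.2 kcal/mol above the minimum at the product end of the path. The step as drawn comes with a -20.6 kcal/mol reaction energy in electronic energy between the minima at the two ends of the path at B3LYP-D3(BJ)/def2-SVP in the gas phase. For steps of this kind the more reliable ωB97M-V/def2-TZVP puts the reaction energy about 13 kcal/mol lower than B3LYP-D3(BJ)/def2-SVP does, which would make it about -34 kcal/mol for this step.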